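`C[C:9]#[N+:4][O-:5].COB(OC)[C:3]#[CH:7]>>COB(OC)[c:3]1[o:5][n:4][c:9](C)[cH:7]1`

`C[C:9]#[N+:4][O-:5].CCO[C:3]#[CH:7]>>CCO[c:3]1[o:5][n:4][c:9](C)[cH:7]1`

Each of the two reactions drawn here, read from left to right, is a 1,3-dipolar cycloaddition of a nitrile oxide to an alkyne.

The one change between the two drawings sits on the alkyne: the dimethoxyboryl member carries a boron with two methoxy groups on C3, and the ethoxy member carries an ethoxy group there, joined through its oxygen. Everything else is the same in both reactions. The other partner is acetonitrile oxide in each: a methyl group on C9, C9 triple-bonded to N4, and N4 bonded to O5, with a formal plus charge on N4 and a formal minus charge on O5. The alkyne is terminal: C3 is triple-bonded to C7, and C7 bears a hydrogen. In both members two new bonds form, C9-C7 and O5-C3. No bond is drawn as breaking outright. As drawn, C9-N4 drops from a triple to a double bond, and so does C7-C3. The changed group stands directly on a reacting atom: C3 gains a bond as the ring closes. The products are isoxazoles, five-membered rings of C3, C7, C9, N4 and O5. Each ring keeps the methyl group on C9 and the hydrogen on C7, and carries on C3 the boron group in the dimethoxyboryl member, the ethoxy group in the ethoxy member.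

Which barrier is the lower is said only for gaps over 1.0 kcal/mol; both members' barriers are counted from the separated molecules; each structure is the one optimised at B3LYP-D3(BJ)/def2-SVP, whatever the level of its energy; electronic energy and the gas phase apply to every barrier here.

At B3LYP/def2-SVP one finds a barrier of 12.3 kcal/mol for the dimethoxyboryl member and of 13.5 kcal/mol for the ethoxy member: the two lie 1.2 kcal/mol apart, and the dimethoxyboryl member has the lower barrier.

The dimethoxyboryl member comes to a barrier of 6.5 kcal/mol at B3LYP-D3(BJ)/def2-SVP, the ethoxy member to one of 8.3 kcal/mol; the gap is 1.8 kcal/mol, and the lower barrier is the dimethoxyboryl member's.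

The dimethoxyboryl member's barrier moves by -5.8 kcal/mol from B3LYP/def2-SVP to B3LYP-D3(BJ)/def2-SVP, the ethoxy member's by -5.2 kcal/mol: the gap (the ethoxy member's barrier less the dimethoxyboryl member's) goes from +1.2 kcal/mol to +1.8 kcal/mol and so moves by 0.6 kcal/mol.

Over 342 counted pairs, made of 234 reactions of this class, 6.2 kcal/mol is the median size of a barrier's move and 0.4 kcal/mol that of a gap's; eight of ten gaps move by 1.0 kcal/mol or less; of the 188 pairs with a called gap at B3LYP/def2-SVP the order is the same at B3LYP-D3(BJ)/def2-SVP for 162, the other way round for none and too close to call for 26; this pair is one of those counted.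

Turning to a further pair of the class, take the gap at B3LYP/def2-SVP as the estimate of the gap at B3LYP-D3(BJ)/def2-SVP, usually to within 1.0 kcal/mol; a barrier by itself moves by 6.2 kcal/mol in the median, at least twice as far as a gap (0.4 kcal/mol); none of these numbers says how accurate either level is.

With 0.6 kcal/mol, the move of this pair's gap lies within the allowance of 1.0 kcal/mol; and the order stands: the lower barrier is the dimethoxyboryl member's at B3LYP/def2-SVP and at B3LYP-D3(BJ)/def2-SVP.

How often such an estimate holds was counted on some computed cases of the class; for further cases it may hold less often.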